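How high is the barrier of this step, and which of its numbers should I quote?

Start with the drawing: `CC(C)/[CH:6]=[S+:4]/[O-:2].C[C:5]#[CH:1]>>CC(C)[C@@H:6]1[S:4][O:2][CH:1]=[C:5]1C`. An isopropyl group sits on C6, and C6 is doubly bonded to S4, which bears the positive charge. O2 hangs on S4 and bears the negative charge. A methyl group sits on C5, one end of the alkyne, and C1 at the other end carries a hydrogen. As drawn, from left to right, this step is a 1,3-dipolar cycloaddition of a sulfine (a thiocarbonyl oxide) to an alkyne. The new bonds are C6-C5 and O2-C1, C6-S4 drops to a single bond, and C1-C5 drops from a triple to a double bond. The product is a ring of five atoms: C6, S4, O2, C1 and C5.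

From these structures the forecaster reasoned that the isopropyl group and the methyl group would end up on adjacent ring atoms at the new carbon-carbon bond. It expected this to push the barrier up. It judged that the alkyl groups would leave the electronic match only moderate. For the energy of the whole step, the forecaster reasoned that two pi bonds would be traded for two sigma bonds. It expected the loss of charge separation in the dipole to help that exchange. It thought the weak sulfur-oxygen single bond in the ring would hold the gain back. It concluded that the step should be clearly exothermic but not extreme.

To answer with numbers, unless something else is named, an energy here is an electronic energy at ωB97M-V/def2-TZVP on geometries from B3LYP-D3(BJ)/def2-SVP in the gas phase, and a barrier is counted from the separated molecules. The calculation gives a barrier in electronic energy above the separated molecules at ωB97M-V/def2-TZVP//B3LYP-D3(BJ)/def2-SVP in the gas phase that comes to 24.5 kcal/mol. The blind forecast of 23.0 kcal/mol for the barrier in electronic energy above the separated molecules at ωB97M-V/def2-TZVP//B3LYP-D3(BJ)/def2-SVP in the gas phase lies 1.5 kcal/mol under the calculated value and counts as a hit.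

That is one kind of energy for this saddle point. Zero-point energy comes next, with a barrier in electronic energy with zero-point energy above the separated molecules at ωB97M-V/def2-TZVP//B3LYP-D3(BJ)/def2-SVP in the gas phase that comes to 25.9 kcal/mol. Enthalpy brings a barrier in enthalpy above the separated molecules at ωB97M-V/def2-TZVP//B3LYP-D3(BJ)/def2-SVP in the gas phase that comes to 25.2 kcal/mol. The harmonic treatment of free energy brings a barrier in free energy (harmonic, 1 atm) above the separated molecules at ωB97M-V/def2-TZVP//B3LYP-D3(BJ)/def2-SVP in the gas phase that comes to 37.6 kcal/mol. Low modes after Grimme give a barrier in free energy (low modes after Grimme, 1 atm) above the separated molecules at ωB97M-V/def2-TZVP//B3LYP-D3(BJ)/def2-SVP in the gas phase that comes to 37.9 kcal/mol.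

A standard state names the pressure or concentration at which each species is taken to stand when its free energy is counted; for dissolved molecules that is a fixed concentration. On the molar standard state, the harmonic treatment gives a barrier in free energy (harmonic, 1 M) above the separated molecules at ωB97M-V/def2-TZVP//B3LYP-D3(BJ)/def2-SVP in the gas phase that comes to 35.7 kcal/mol. Low modes after Grimme, on that standard state, give a barrier in free energy (low modes after Grimme, 1 M) above the separated molecules at ωB97M-V/def2-TZVP//B3LYP-D3(BJ)/def2-SVP in the gas phase that comes to 36.0 kcal/mol.

Now keep the geometries and vary the functional and basis set. The barrier in electronic energy above the separated molecules in the gas phase, always with the saddle point and the minima on both sides as optimised at B3LYP-D3(BJ)/def2-SVP, comes to 13.8 kcal/mol at B3LYP-D3(BJ)/def2-SVP, 24.5 kcal/mol at M06-2X/def2-TZVP, 20.9 kcal/mol at PBE0-D3(BJ)/def2-TZVP, 26.7 kcal/mol at ωB97X-D/def2-TZVP and 24.5 kcal/mol at ωB97M-V/def2-TZVP. Set against the geometry's own level, going from B3LYP-D3(BJ)/def2-SVP to M06-2X/def2-TZVP//B3LYP-D3(BJ)/def2-SVP, in electronic energy in the gas phase, raises the barrier, counted from the separated molecules, by 10.7 kcal/mol. In the same comparison, going from B3LYP-D3(BJ)/def2-SVP to PBE0-D3(BJ)/def2-TZVP//B3LYP-D3(BJ)/def2-SVP, in electronic energy in the gas phase, raises the barrier, counted from the separated molecules, by 7.1 kcal/mol. The third comparison is this: going from B3LYP-D3(BJ)/def2-SVP to ωB97X-D/def2-TZVP//B3LYP-D3(BJ)/def2-SVP, in electronic energy in the gas phase, raises the barrier, counted from the separated molecules, by 12.9 kcal/mol.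

Continuum solvent comes last. Going from the gas phase to a conductor-like polarizable continuum model of acetonitrile at B3LYP-D3(BJ)/def2-SVP, in electronic energy, raises the barrier, counted from the separated molecules, by 2.7 kcal/mol, and going from the gas phase to the SMD (solvation model based on density) continuum model of acetonitrile at B3LYP-D3(BJ)/def2-SVP, in electronic energy, raises the barrier, counted from the separated molecules, by 2.6 kcal/mol. Then, going from the gas phase to a conductor-like polarizable continuum model of toluene at B3LYP-D3(BJ)/def2-SVP, in electronic energy, raises the barrier, counted from the separated molecules, by 1.5 kcal/mol, and going from the gas phase to the SMD (solvation model based on density) continuum model of toluene at B3LYP-D3(BJ)/def2-SVP, in electronic energy, raises the barrier, counted from the separated molecules, by 1.8 kcal/mol.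

Finally, look at where the step leads. The step has a reaction energy of -50.9 kcal/mol in electronic energy between the separate, relaxed molecules of the two sides at ωB97M-V/def2-TZVP//B3LYP-D3(BJ)/def2-SVP in the gas phase. The blind forecast of -30.0 kcal/mol for the reaction energy in electronic energy between the separate, relaxed molecules of the two sides at ωB97M-V/def2-TZVP//B3LYP-D3(BJ)/def2-SVP in the gas phase lies 20.9 kcal/mol over the calculated value. The path shows a reaction energy of -47.7 kcal/mol in electronic energy between the minima at the two ends of the path at ωB97M-V/def2-TZVP//B3LYP-D3(BJ)/def2-SVP in the gas phase. It also shows a reaction energy of -57.5 kcal/mol in electronic energy between the minima at the two ends of the path at B3LYP-D3(BJ)/def2-SVP in the gas phase.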